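`[H]/[N:6]=[C:3](\OC=O)[CH:4]=[O:1]`

Let us draw the ring in which the bonds change: at the saddle point the reacting atoms N6, C3, C4 and O1 make up a ring of four atoms. We get there from the open chain `[H]/[N:6]=[C:3](\OC=O)[CH:4]=[O:1]`. In it, C3 carries the imine nitrogen N6, a formate ester oxygen and the aldehyde carbon C4, and C4 carries O1. The product is `O=CO[C@@:3]12[O:1][C@@H:4]1[NH:6]2`. Reading one drawing against the other, we see that N6-C4 forms and that C3-O1 forms. We also see that C4-O1 drops to a single bond, and that N6-C3 drops to a single bond. The bond between C3 and C4 stays where it is, so in the product two three-membered rings share that bond, one closed by nitrogen and one closed by oxygen. The formate group on C3 and the hydrogen on N6 come through unchanged.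

The saddle point and the minima on both sides of it are optimised at B3LYP-D3(BJ)/def2-SVP. Each of the other levels takes these structures over and gives only an energy on them. So what do we want to know? How high is the climb from the open chain to this four-atom ring? How does that height come out when we go through the levels one by one? And where does the bicyclic product lie against the open chain?

Before any energy goes on the board, we fix the convention: unless something else is named, an energy here is an electronic energy at B3LYP-D3(BJ)/def2-SVP in the gas phase, and a barrier is counted from the minimum at the reactant end of the path.

For the climb itself, the calculation gives a barrier of 81.2 kcal/mol in electronic energy above the minimum at the reactant end of the path at B3LYP-D3(BJ)/def2-SVP in the gas phase. With the same geometries and the dispersion term left off, we get a barrier of 80.2 kcal/mol in electronic energy above the minimum at the reactant end of the path at B3LYP/def2-SVP//B3LYP-D3(BJ)/def2-SVP in the gas phase. Next on the board comes a barrier of 76.8 kcal/mol in electronic energy above the minimum at the reactant end of the path at M06-2X/def2-TZVP//B3LYP-D3(BJ)/def2-SVP in the gas phase. The fourth entry is a barrier of 78.3 kcal/mol in electronic energy above the minimum at the reactant end of the path at ωB97M-V/def2-TZVP//B3LYP-D3(BJ)/def2-SVP in the gas phase.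

Now the other end of the path, in the same order of levels. For the product against the open chain the calculation gives a 77.0 kcal/mol reaction energy in electronic energy between the minima at the two ends of the path at B3LYP-D3(BJ)/def2-SVP in the gas phase. Then we write a 76.0 kcal/mol reaction energy in electronic energy between the minima at the two ends of the path at B3LYP/def2-SVP//B3LYP-D3(BJ)/def2-SVP in the gas phase. Below that stands a 69.0 kcal/mol reaction energy in electronic energy between the minima at the two ends of the path at M06-2X/def2-TZVP//B3LYP-D3(BJ)/def2-SVP in the gas phase. The column closes with a 72.4 kcal/mol reaction energy in electronic energy between the minima at the two ends of the path at ωB97M-V/def2-TZVP//B3LYP-D3(BJ)/def2-SVP in the gas phase.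

What remains is the shift of the barrier against the level of the geometry. According to the calculation, going from B3LYP-D3(BJ)/def2-SVP to M06-2X/def2-TZVP//B3LYP-D3(BJ)/def2-SVP, in electronic energy in the gas phase, lowers the barrier, counted from the minimum at the reactant end of the path, by 4.4 kcal/mol. Likewise, going from B3LYP-D3(BJ)/def2-SVP to ωB97M-V/def2-TZVP//B3LYP-D3(BJ)/def2-SVP, in electronic energy in the gas phase, lowers the barrier, counted from the minimum at the reactant end of the path, by 2.9 kcal/mol.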